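What is "the barrier" of this step, when several numbers get quoted for one saddle point?

Let us begin with the drawing, before any number: `CC(=O)[N-:8][N+:3](C)=[CH2:2].C/[CH:1]=[CH:7]\CC#N>>CC(=O)[N:8]1[N:3](C)[CH2:2][C@@H:1](C)[C@H:7]1CC#N`. In the dipole `[CH2:2]=[N+:3](C)[N-:8]C(C)=O`, N8 carries an acetyl group and the formal negative charge. Its neighbour N3 carries a methyl group and the formal positive charge, and N3 is double-bonded to the methylene end C2. In the alkene `C/[CH:1]=[CH:7]\CC#N`, C1 bears a methyl group and C7 bears a cyanomethyl group. The new bonds C2-C1 and N8-C7 form, while C2-N3 and C1-C7 each drop to a single bond. The drawn product has a five-membered ring.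

As drawn, from left to right, this step is a 1,3-dipolar cycloaddition of an azomethine imine to an alkene.

From the structures one would expect the acetyl group on N8 to delocalise the negative charge into its carbonyl and make the dipole less reactive. The forecaster judged the alkene unactivated, with the cyano group one carbon away from the double bond. The forecaster expected a barrier raised by these features and by substitution at both alkene carbons. The forecaster reasoned that trading the alkene pi bond and the carbon-nitrogen pi bond of the dipole for two sigma bonds would release much energy. It thought that loss of the delocalisation and the cost of the new ring would temper that release.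

Now we need one convention: unless something else is named, barriers are counted from the separated molecules and given in electronic energy, in the gas phase, at ωB97M-V/def2-TZVP//B3LYP-D3(BJ)/def2-SVP. The calculation gives a barrier of 11.1 kcal/mol at ωB97M-V/def2-TZVP//B3LYP-D3(BJ)/def2-SVP in the gas phase, in electronic energy, above the separated molecules. The blind forecast of 22.0 kcal/mol for the barrier in electronic energy above the separated molecules at ωB97M-V/def2-TZVP//B3LYP-D3(BJ)/def2-SVP in the gas phase came out 10.9 kcal/mol too high.

Next, ask where the count starts. The minimum at the reactant end of the path is a starting point of its own, and from it the count comes to a barrier of 15.8 kcal/mol at ωB97M-V/def2-TZVP//B3LYP-D3(BJ)/def2-SVP in the gas phase, in electronic energy, above the complex of the two partners. That minimum lies apart from the separated molecules, and the distance between the two zeros can be stated directly: counted from the complex of the two partners the barrier in electronic energy at B3LYP-D3(BJ)/def2-SVP in the gas phase is 5.4 kcal/mol higher than counted from the separated molecules. One caution: in a basis of this size each partner borrows the other's basis functions once the two are close, which lowers the complex and the transition state by a few kcal/mol against the separated molecules (basis-set superposition).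

Now keep the geometries and change the level at which the energy is evaluated. Side by side, the barrier in electronic energy above the separated molecules in the gas phase, always with the saddle point and the minima on both sides as optimised at B3LYP-D3(BJ)/def2-SVP, comes to 4.8 kcal/mol at B3LYP-D3(BJ)/def2-SVP, 5.1 kcal/mol at B3LYP-D3(BJ)/6-31G(d), 10.1 kcal/mol at ωB97X-D/6-311+G(d,p), 12.0 kcal/mol at ωB97X-D/def2-TZVP and 11.1 kcal/mol at ωB97M-V/def2-TZVP. Each entry of that row can also be read as a shift. With B3LYP-D3(BJ)/def2-SVP as the reference, B3LYP-D3(BJ)/6-31G(d)//B3LYP-D3(BJ)/def2-SVP moves the barrier, counted from the separated molecules, by no more than 0.3 kcal/mol, in electronic energy in the gas phase: the two values count as about the same. Next along the row, with B3LYP-D3(BJ)/def2-SVP as the reference, ωB97X-D/6-311+G(d,p)//B3LYP-D3(BJ)/def2-SVP gives a barrier, counted from the separated molecules, that is 5.3 kcal/mol higher, in electronic energy in the gas phase. The entry after it is this one: with B3LYP-D3(BJ)/def2-SVP as the reference, ωB97X-D/def2-TZVP//B3LYP-D3(BJ)/def2-SVP gives a barrier, counted from the separated molecules, that is 7.2 kcal/mol higher, in electronic energy in the gas phase.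

Last comes the medium, the one remaining thing to vary here. At B3LYP-D3(BJ)/def2-SVP, in electronic energy, a conductor-like polarizable continuum model of acetonitrile in place of the gas phase raises the barrier, counted from the separated molecules, by 2.5 kcal/mol, and at B3LYP-D3(BJ)/def2-SVP, in electronic energy, the SMD (solvation model based on density) continuum model of acetonitrile in place of the gas phase raises the barrier, counted from the separated molecules, by 2.2 kcal/mol. For the other solvent, at B3LYP-D3(BJ)/def2-SVP, in electronic energy, a conductor-like polarizable continuum model of toluene in place of the gas phase raises the barrier, counted from the separated molecules, by 1.5 kcal/mol, and at B3LYP-D3(BJ)/def2-SVP, in electronic energy, the SMD (solvation model based on density) continuum model of toluene in place of the gas phase raises the barrier, counted from the separated molecules, by 1.7 kcal/mol.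

Finally, let us see where the step leads. The path ends with a reaction energy of -39.1 kcal/mol at ωB97M-V/def2-TZVP//B3LYP-D3(BJ)/def2-SVP in the gas phase, in electronic energy, between the minima at the two ends of the path. The geometry's own level has a reaction energy of -36.4 kcal/mol at B3LYP-D3(BJ)/def2-SVP in the gas phase, in electronic energy, between the minima at the two ends of the path. The two sides show a reaction energy of -45.4 kcal/mol at ωB97M-V/def2-TZVP//B3LYP-D3(BJ)/def2-SVP in the gas phase, in electronic energy, between the separate, relaxed molecules of the two sides. The blind forecast of -35.0 kcal/mol for the reaction energy in electronic energy between the separate, relaxed molecules of the two sides at ωB97M-V/def2-TZVP//B3LYP-D3(BJ)/def2-SVP in the gas phase came out 10.4 kcal/mol too high.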